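`CCOC(=O)/[CH:7]=[CH:8]/[CH2:5][O:4][C:3](SC)=[S:2]`

I start with the bonds: S2-C7 has to form and O4-C5 has to break, in `CCOC(=O)/[CH:7]=[CH:8]/[CH2:5][O:4][C:3](SC)=[S:2]>>CCOC(=O)[C@H:7]([CH:8]=[CH2:5])[S:2][C:3](SC)=[O:4]`. Then C3-O4 rises to a double bond and S2-C3 drops to a single bond. At the other end of the chain, C5-C8 rises to a double bond and C8-C7 drops to a single bond. C7 ends up bonded to S2, to C8 and to the ester group. I have all the changes now. As drawn, from left to right, this step is a [3,3] rearrangement of an O-allylic thiono compound to the S-allylic thiolo compound, drawn as one step.

At the saddle point the reacting atoms form a ring of six atoms, in a boat. The saddle point and the minima on both sides were optimised at B3LYP-D3(BJ)/def2-SVP. Every other level I use here is a single point on those geometries. So what I want to know is plain. What does each other level do to the barrier? Which way, and by how much? How high is the barrier at each level? And what is the reaction energy at each?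

What follows is electronic energy at B3LYP-D3(BJ)/def2-SVP in the gas phase, with each barrier counted from the reactant at its lowest located minimum, wherever nothing else is named.

I take the shifts one level at a time, starting with the level that keeps the basis set of the geometry's own level. Set against B3LYP-D3(BJ)/def2-SVP, PBE0-D3(BJ)/def2-SVP//B3LYP-D3(BJ)/def2-SVP raises the barrier, counted from the reactant at its lowest located minimum, by 3.8 kcal/mol; both barriers are in electronic energy in the gas phase. Now one name with two basis sets. Set against B3LYP-D3(BJ)/def2-SVP, ωB97X-D/6-311+G(d,p)//B3LYP-D3(BJ)/def2-SVP raises the barrier, counted from the reactant at its lowest located minimum, by 5.9 kcal/mol; both barriers are in electronic energy in the gas phase. Set against B3LYP-D3(BJ)/def2-SVP, ωB97X-D/def2-TZVP//B3LYP-D3(BJ)/def2-SVP raises the barrier, counted from the reactant at its lowest located minimum, by 7.4 kcal/mol; both barriers are in electronic energy in the gas phase. Two names remain, each with the basis set I just used. Set against B3LYP-D3(BJ)/def2-SVP, ωB97M-V/def2-TZVP//B3LYP-D3(BJ)/def2-SVP raises the barrier, counted from the reactant at its lowest located minimum, by 6.6 kcal/mol; both barriers are in electronic energy in the gas phase. Set against B3LYP-D3(BJ)/def2-SVP, M06-2X/def2-TZVP//B3LYP-D3(BJ)/def2-SVP raises the barrier, counted from the reactant at its lowest located minimum, by 8.0 kcal/mol; both barriers are in electronic energy in the gas phase.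

Now the barriers themselves, in the same order. My reference is a barrier that comes to 25.9 kcal/mol above the reactant at its lowest located minimum, in electronic energy at B3LYP-D3(BJ)/def2-SVP in the gas phase. For the level that keeps the basis set, I write down a barrier that comes to 29.7 kcal/mol above the reactant at its lowest located minimum, in electronic energy at PBE0-D3(BJ)/def2-SVP//B3LYP-D3(BJ)/def2-SVP in the gas phase. The pair with one name opens with a barrier that comes to 31.8 kcal/mol above the reactant at its lowest located minimum, in electronic energy at ωB97X-D/6-311+G(d,p)//B3LYP-D3(BJ)/def2-SVP in the gas phase. Its second member has a barrier that comes to 33.3 kcal/mol above the reactant at its lowest located minimum, in electronic energy at ωB97X-D/def2-TZVP//B3LYP-D3(BJ)/def2-SVP in the gas phase. Then I note a barrier that comes to 32.5 kcal/mol above the reactant at its lowest located minimum, in electronic energy at ωB97M-V/def2-TZVP//B3LYP-D3(BJ)/def2-SVP in the gas phase. The list of barriers closes with a barrier that comes to 33.9 kcal/mol above the reactant at its lowest located minimum, in electronic energy at M06-2X/def2-TZVP//B3LYP-D3(BJ)/def2-SVP in the gas phase.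

That leaves the other end of the path, the product set against the reactant. I keep the same order of levels. I begin with a reaction energy of -7.7 kcal/mol between the reactant and the product, each at its lowest located minimum, in electronic energy at B3LYP-D3(BJ)/def2-SVP in the gas phase. Next I write a reaction energy of -7.5 kcal/mol between the reactant and the product, each at its lowest located minimum, in electronic energy at PBE0-D3(BJ)/def2-SVP//B3LYP-D3(BJ)/def2-SVP in the gas phase. The pair with one name opens with a reaction energy of -8.6 kcal/mol between the reactant and the product, each at its lowest located minimum, in electronic energy at ωB97X-D/6-311+G(d,p)//B3LYP-D3(BJ)/def2-SVP in the gas phase. Its second member has a reaction energy of -8.4 kcal/mol between the reactant and the product, each at its lowest located minimum, in electronic energy at ωB97X-D/def2-TZVP//B3LYP-D3(BJ)/def2-SVP in the gas phase. Then I note a reaction energy of -9.4 kcal/mol between the reactant and the product, each at its lowest located minimum, in electronic energy at ωB97M-V/def2-TZVP//B3LYP-D3(BJ)/def2-SVP in the gas phase. My list closes with a reaction energy of -7.3 kcal/mol between the reactant and the product, each at its lowest located minimum, in electronic energy at M06-2X/def2-TZVP//B3LYP-D3(BJ)/def2-SVP in the gas phase.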